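`Clc1ccc([C:9]#[N+:5][S-:2])cc1.c1coc([C:3]#[CH:1])n1`

Is C9-C1 a bond that has to be made, is S2-C3 another, and does anything have to be broken? Read it off the reaction as drawn: `Clc1ccc([C:9]#[N+:5][S-:2])cc1.c1coc([C:3]#[CH:1])n1>>Clc1ccc(-[c:9]2[n:5][s:2][c:3](-c3ncco3)[cH:1]2)cc1`. As drawn, from left to right, this step is a 1,3-dipolar cycloaddition of a nitrile sulfide to an alkyne.

You have two molecules on the left. One of them, `[S-:2][N+:5]#[C:9]c1ccc(Cl)cc1`, is the nitrile sulfide: a chain of C9, N5 and S2, with a triple bond C9-N5, a formal positive charge on N5 and a formal negative charge on S2. C9 carries a para-chlorophenyl ring. The other, `[CH:1]#[C:3]c1ncco1`, is a terminal alkyne with the triple bond C1-C3. C1 bears a hydrogen, and C3 bears an oxazole ring, attached through the ring carbon that stands between its oxygen and its nitrogen.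

On the right you find one molecule, `Clc1ccc(-[c:9]2[cH:1][c:3](-c3ncco3)[s:2][n:5]2)cc1`, an isothiazole. What is new in it? C9-C1 forms and S2-C3 forms, and these two new bonds close a five-membered ring of C9, N5, S2, C3 and C1. What is gone? The two triple bonds are gone as triple bonds, although no pair of atoms comes apart: C9-N5 and C1-C3 are both bonds of the new ring. The formal charges on N5 and S2 are gone too. Which way round do the two molecules join? The carbon with the oxazole ring, C3, takes the sulfur S2, and the carbon with the hydrogen, C1, takes C9, the carbon with the para-chlorophenyl ring.

Everything here is at B3LYP-D3(BJ)/def2-SVP in the gas phase, the geometries and harmonic frequencies too; throughout this class two molecules become one; the two reaction energies told here are taken between the separate, relaxed molecules of the two sides, as the product side's energy less the reactant side's. This step's reaction energy is -85.0 kcal/mol in electronic energy and -81.0 kcal/mol with zero-point energy: a correction of +4.0 kcal/mol. The correction is a change in zero-point energy, the energy that every vibration keeps even at absolute zero: two molecules end as one, so free motion has turned into further vibrations, and the product side holds more zero-point energy. Leaving the class aside and counting all 22,029 computed steps in which two molecules become one, none larger than 28 non-hydrogen atoms, the median of the corrections is +4.5 kcal/mol and four in five fall between +3.4 kcal/mol and +5.6 kcal/mol; so a step of no known class is estimated by its electronic reaction energy plus 4.5 kcal/mol, with 1.1 kcal/mol as the margin. That margin comes from the classes counted, most of them cycloadditions, and holds less often outside them. For the 396 steps counted in this class alone the correction has a median of +4.1 kcal/mol and spans +3.6 kcal/mol to +4.8 kcal/mol in four cases of five; this step's own correction lies inside that range. The reaction energy with zero-point energy of a further step of this class is estimated by its electronic reaction energy plus 4.1 kcal/mol, the margin being 0.7 kcal/mol (how far that range reaches from its median); both margins are on the correction between the two kinds of energy, neither on the level's own error. On this step, by the count of molecules alone, -85.0 kcal/mol plus 4.5 kcal/mol gives -80.5 kcal/mol, 0.5 kcal/mol from the computed -81.0 kcal/mol: inside the count's margin of 1.1 kcal/mol. By the class's rule the estimate is -85.0 kcal/mol plus 4.1 kcal/mol, or -80.9 kcal/mol: a gap of 0.1 kcal/mol to the computed -81.0 kcal/mol, inside that rule's margin of 0.7 kcal/mol; the nearer estimate is the class's.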